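Question: which numbers may be quoted as the barrier for the addition of `C[CH:2]=[N+:8]=[N-:1]` to `[CH2:4]=[CH:5]N(C)C`, and from where is each of them counted?

Two bonds form in this step, C2-C5 and N1-C4. C2 is the carbon end of the three-atom unit C2, N8, N1, and it carries a methyl group. N1 is the terminal nitrogen. C5 is the alkene carbon that bears the dimethylamino group, and C4 is the methylene end. C5-C4 drops to a single bond, and so does C2-N8. The reacting atoms form a ring of five atoms at the transition state, and the product `C[C@@H:2]1[N:8]=[N:1][CH2:4][C@H:5]1N(C)C` keeps them as a ring with N8 and N1 side by side.

How high does this one saddle point lie, and how does the answer depend on the kind of energy and on the zero of the count? A convention comes before any value: what follows is electronic energy at ωB97M-V/def2-TZVP on geometries from B3LYP-D3(BJ)/def2-SVP in the gas phase wherever nothing else is named, with each barrier counted from the separated molecules.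

With that convention the calculation finds a barrier in electronic energy above the separated molecules at ωB97M-V/def2-TZVP//B3LYP-D3(BJ)/def2-SVP in the gas phase that comes to 20.0 kcal/mol. Now the kind of energy is varied, one correction at a time. As for the vibrational ground level, going from electronic energy to electronic energy with zero-point energy at B3LYP-D3(BJ)/def2-SVP in the gas phase raises the barrier, counted from the separated molecules, by 1.3 kcal/mol. With the thermal terms, going from electronic energy to enthalpy at B3LYP-D3(BJ)/def2-SVP in the gas phase moves the barrier, counted from the separated molecules, by 0.5 kcal/mol, which counts as about the same. For the free energy, going from electronic energy to free energy (harmonic, 1 atm) at B3LYP-D3(BJ)/def2-SVP in the gas phase raises the barrier, counted from the separated molecules, by 13.9 kcal/mol. Treating the low modes separately leads to a barrier in free energy (low modes after Grimme, 1 atm) above the separated molecules at ωB97M-V/def2-TZVP//B3LYP-D3(BJ)/def2-SVP in the gas phase that comes to 34.3 kcal/mol.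

The standard state of a free energy is the concentration or pressure at which every species is taken to be present, and for a dissolved species the usual choice is one mole per litre. Changing to that state, the computed value is a barrier in free energy (low modes after Grimme, 1 M) above the separated molecules at ωB97M-V/def2-TZVP//B3LYP-D3(BJ)/def2-SVP in the gas phase that comes to 32.4 kcal/mol.

What remains is the starting point of the count. The two molecules can meet in a complex ahead of the saddle point, and this complex is a zero of its own. Counting from it yields a barrier in electronic energy above the complex of the two partners at ωB97M-V/def2-TZVP//B3LYP-D3(BJ)/def2-SVP in the gas phase that comes to 23.6 kcal/mol. At the level of the geometries, counted from the complex of the two partners the barrier in electronic energy at B3LYP-D3(BJ)/def2-SVP in the gas phase is 5.6 kcal/mol higher than counted from the separated molecules. The depth of the complex is no sharp number here: in a double-zeta basis close partners borrow each other's basis functions, and that lowers both the complex and the transition state by a few kcal/mol against the separated molecules.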